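I begin at the reactant end of the path, where every bond stands as drawn. Two molecules are there. One is `CC(=O)/[CH:2]=[N+:5](\C)[CH2-:7]`. The other is `NC(=O)[CH:4]=[CH2:8]`.

I read the first one. C2 carries the acetyl group and is double-bonded to N5. N5 carries a methyl group and is also bonded to C7, a methylene end. N5 holds the formal positive charge and C7 the formal negative one. Now the second one. C4 carries the amide group and is double-bonded to C8, a terminal methylene carbon.

The step drawn here, read from left to right, is a 1,3-dipolar cycloaddition of an azomethine ylide to an alkene.

Now the product as drawn: `CC(=O)[C@@H:2]1[N:5](C)[CH2:7][CH2:8][C@H:4]1C(N)=O`. The ring in the drawn product has five members, one of them nitrogen. Walking round it, I meet C2, N5, C7, C8 and C4, then C2 again. The acetyl group stays on C2, the amide group stays on C4, and the methyl group stays on N5. The drawn product carries no formal charges.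

I compare the two ends. C2-C4 forms. C7-C8 forms. Both new bonds join carbon to carbon. C4-C8 drops to a single bond, and so does C2-N5. The transition state on this path has the exo shape.

I have structures and still hold no number. Two things are open. Where along the path does the transition state lie? And do C7-C8 and C2-C4 change together or one after the other?

I fix my terms now. What follows is electronic energy at B3LYP-D3(BJ)/def2-SVP in the gas phase wherever nothing else is named, with each barrier counted from the complex of the two partners. Also, by bond order is meant the Wiberg bond order in the IAO basis.

Now I walk the path. I keep my eyes on the two carbon pairs that are to bond, and I stop to read them.

At 22% of the stretch of the path in which the bonds change the electronic energy at B3LYP-D3(BJ)/def2-SVP in the gas phase is 1.8 kcal/mol above the complex of the two partners, with C2-C4 at 2.68 Å (bond order 0.15), C7-C8 at 2.27 Å (0.31).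

Next, the height of the climb. The calculation gives a barrier in electronic energy above the complex of the two partners at B3LYP-D3(BJ)/def2-SVP in the gas phase that comes to 1.8 kcal/mol. Beside it stands a barrier in electronic energy above the complex of the two partners at ωB97M-V/def2-TZVP//B3LYP-D3(BJ)/def2-SVP in the gas phase that comes to 3.7 kcal/mol.

Where is the transition state? The transition state lies at 22% of the stretch of the path in which the bonds change. Judged by how far the bond changes have come, the transition state is early.

I note that and turn to the order of the new bonds. I want the character of the change along the whole stretch. Along the path the bonds change in one stage. Along the path C2-C4 lags behind C7-C8. I can put a place on each bond as well. C7-C8 reaches half of its change at 34% of the stretch of the path in which the bonds change, and C2-C4 reaches half of its change at 66% of that stretch.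

I walk on to one more stop, and I read the same two carbon pairs there.

At 76% of the stretch of the path in which the bonds change the electronic energy at B3LYP-D3(BJ)/def2-SVP in the gas phase is 20.3 kcal/mol below the complex of the two partners, with C2-C4 at 2.10 Å (bond order 0.60), C7-C8 at 1.57 Å (0.94).

The point at 76% of that stretch is not the path's end: its energy stands 23.1 kcal/mol above the minimum at the product end of the path. The step has a reaction energy in electronic energy between the minima at the two ends of the path at B3LYP-D3(BJ)/def2-SVP in the gas phase that comes to -43.4 kcal/mol. On the same geometries the more reliable ωB97M-V/def2-TZVP gives this step a reaction energy of -53.5 kcal/mol.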